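Which bonds have to be made and broken in `C[C:7]#[N+:5][S-:6].CC(C)(C)[C:4]#[CH:9]>>CC(C)(C)[c:4]1[c:7](C)[n:5][s:6][cH:9]1`, and how high is the barrier to doing it?

Two bonds have to be made: C7-C4 and S6-C9 are both new. No bond is broken outright. What gives way is bond order: C7-N5 and C4-C9 are each drawn as triple bonds, and each ends up as a bond of a ring.

Let us follow the atoms from the drawing, one partner at a time. The reacting part of `C[C:7]#[N+:5][S-:6]` is a chain of three atoms: C7, N5 and S6. C7 carries the methyl group and is triple-bonded to N5. N5 bears a formal positive charge, and S6, at the end of the chain, bears a formal negative one. The two ends of this chain are C7 and S6, and those are the two atoms that take on new partners. N5, in the middle, takes none and stays bonded to both of its neighbours.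

Now the other partner, `[CH:9]#[C:4]C(C)(C)C`, a terminal alkyne. C4 carries the tert-butyl group, C9 carries the one hydrogen, and the triple bond joins the two. An alkyne with two different ends can meet the chain in two ways. In the step at hand, C7 pairs with C4 and S6 pairs with C9.

Then read the result off the product. `C[c:7]1[n:5][s:6][cH:9][c:4]1C(C)(C)C` is a five-membered ring in which nitrogen and sulfur are neighbours. Three of its ring atoms come from the chain and two from the alkyne, and no atom is lost on the way. Walk round it and you meet C7, N5, S6, C9 and C4, then C7 again. The methyl group is still on C7, the tert-butyl group is still on C4, and the hydrogen is still on C9. The two carbon groups therefore stand on neighbouring ring atoms, and the hydrogen stands on the carbon next to sulfur. The formal charges of the chain are gone from the drawing of the product.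

Each number in a solvent rests on single points at the gas-phase geometries, in electronic energy at B3LYP-D3(BJ)/def2-SVP, and is set against the gas phase; the barrier is counted from the complex of the two partners; up to 0.5 kcal/mol counts as about the same.

The calculation gives this step a barrier of 18.4 kcal/mol in the gas phase.

For acetonitrile, the conductor-like model raises the barrier by 2.2 kcal/mol; SMD raises it by 2.2 kcal/mol.

For toluene, the conductor-like model raises the barrier by 1.1 kcal/mol; SMD raises it by 1.5 kcal/mol.

Of the two solvents in the conductor-like model, acetonitrile gives the higher barrier, by 1.1 kcal/mol.

By charge is meant the IAO charge.

The labelled atoms are, as drawn, C7, N5 and S6 of the chain and C4 and C9 of the alkyne; at them C7-C4 and S6-C9 form, and the triple bonds C7-N5 and C4-C9 become ring bonds.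

The labelled atoms bear about as much charge, whatever its sign, at the transition state as at the reactant end of the path.

In every 100 steps computed alike whose labelled atoms bear about as much charge, signs aside, at the transition state, acetonitrile in the conductor-like model lowers the barrier in 51, raises it in 16 and leaves it about the same in 33: this step belongs to the 16 with the higher barrier; in SMD acetonitrile raises this step's barrier.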